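Read as drawn, `C[SiH2:5][C:2](C)=[O:1]>>C[SiH2:5][O:1][C:2]C` starts from a molecule of five heavy atoms in which Si5 bears a methyl group and two hydrogens, while its neighbour C2 bears a methyl group and a doubly bonded oxygen, O1. Si5 and C2 are joined directly, with no atom between them. O1 carries no group of its own in the reactant: its one neighbour is C2. No atom carries a formal charge on either side of the arrow.

The step drawn here, read from left to right, is a 1,2-shift of silicon from carbon to oxygen in an acylsilane.

Three atoms take part in the change of bonding: Si5, C2 and O1. Si5-O1 forms and Si5-C2 breaks in the same step, and C2-O1 drops to a single bond. One bond therefore forms and one breaks, and the silicon atom ends up on the oxygen that stood two bonds away from it in the reactant. In the product O1 stands between C2 and Si5, with two neighbours where the reactant gave it one. Si5 keeps its methyl group and its two hydrogens and has four neighbours on both sides of the arrow, the fourth being C2 in the reactant and O1 in the product. C2 keeps its methyl group as well. In the product, as drawn, its two neighbours are O1 and that methyl carbon, joined by two single bonds, with no hydrogen on it: this is a carbene carbon. No hydrogen moves in this step, and each methyl group stays on the atom that bears it in the reactant. The path of the step joins these two structures. What remains to be asked is how high its saddle point stands, and how far the bonds to Si5 have come there.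

Counted from the minimum at the reactant end of the path, the energies are electronic, at B3LYP-D3(BJ)/def2-SVP in the gas phase; how far a bond has come is measured by the share made of its change in Wiberg bond order from end to end of the path. 36.3 kcal/mol up to the saddle point, +32.5 kcal/mol from end to end of the path. The saddle point has Si5-O1 at 1.84 Å (bond order 0.45) and Si5-C2 at 2.06 Å (bond order 0.47). At the saddle point the two forming and breaking bonds have come 56% of their way on the mean; its class, 50 steps computed alike, has a median of 56%, with eight of ten from 50% to 62%: this step lies inside that span. These steps split at their median reaction energy, +32.5 kcal/mol: the less uphill half has its saddle points at a median of 51%, the other half at 58%: in this class the bonds have come less far at the saddle points of the less uphill steps; this step is of the less uphill half. Taken class by class, 154 classes computed alike: the classes' saddle points lie at a median of 26% in the third with the most downhill median reaction energies (-108.0 kcal/mol to -35.0 kcal/mol), 39% in the middle third, 51% in the third at the uphill end (-10.0 kcal/mol to +38.3 kcal/mol); this step's class, at +32.5 kcal/mol, belongs to the last third; for related steps textbooks know this direction, the more downhill the earlier the saddle point, as the Hammond postulate. Within 6 points of the median of this step's class: there lie eight of ten or more of its steps, and so much a next step of the class has to allow for; less far the less uphill that next step is.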